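Start with the frontier orbitals of the two molecules in front of you: partner A is `CCC(=O)[C:6]#[N+:4][S-:1]`, which bears S1, N4 and C6, and partner B is `[O:5]=[CH:2]c1cccc(F)c1`, which bears C2 and O5. Partner A has the HOMO of partner A at -6.5 eV at B3LYP-D3(BJ)/def2-SVP and the LUMO of partner A at -2.7 eV at B3LYP-D3(BJ)/def2-SVP. Partner B has the HOMO of partner B at -7.3 eV at B3LYP-D3(BJ)/def2-SVP and the LUMO of partner B at -2.2 eV at B3LYP-D3(BJ)/def2-SVP. Now pair the orbitals across the two molecules. The calculation has a gap of 4.4 eV from the HOMO of partner A to the LUMO of partner B at B3LYP-D3(BJ)/def2-SVP, and the opposite pairing has a gap of 4.6 eV from the HOMO of partner B to the LUMO of partner A at B3LYP-D3(BJ)/def2-SVP. Which partner gives electrons, then? Keep that question open while you look at the step itself: `CCC(=O)[C:6]#[N+:4][S-:1].Fc1cccc([CH:2]=[O:5])c1>>CCC(=O)[C:6]1=[N:4][S:1][O:5][C@@H:2]1c1cccc(F)c1`.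

The step drawn here, read from left to right, is a 1,3-dipolar cycloaddition of a nitrile sulfide to a carbonyl group. This way round is one of two ways in which these two partners could add; calculation alone does not settle which way such partners take in an experiment.

Read the drawing atom by atom. C6 is triply bonded to N4, and N4 is bonded to S1. N4 carries the formal plus charge and S1 the formal minus charge. A propanoyl group sits on C6. On the other side, C2 is the aldehyde carbon, doubly bonded to O5, and it carries a fluorophenyl ring. What has to happen? Two bonds form, C6-C2 and S1-O5. C2-O5 drops to a single bond, and C6-N4 goes from a triple to a double bond as drawn. The product holds a five-membered ring.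

How long are the two new bonds at the saddle point, and which has come further? The optimised structure, with a single imaginary frequency of 423i cm-1, has 1.92 Å for C6-C2 and 2.46 Å for S1-O5 at the transition state. Compare the finished ring, with C6-C2 measuring 1.54 Å at the product end of the path and S1-O5 measuring 1.72 Å. To put a figure on progress, note that charges are IAO charges and bond orders are Wiberg bond orders in the IAO basis, at B3LYP-D3(BJ)/def2-SVP. The transition state carries a C6-C2 bond order of 0.46 at the transition state and an S1-O5 bond order of 0.28. At the transition state, S1-O5 is less advanced than C6-C2. C6-C2 stands at 48% of its change in bond order at the transition state, and S1-O5 stands at 33% of its change in bond order. And the shape of the path? The path runs in one stage, and the transition state is central.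

Back to the question we left open: where does the electron density go? Partner A has given up 0.17 e of charge at the transition state, and partner B has taken up 0.17 e of charge at the transition state.

Now to the energies: what follows is free energy (harmonic, 1 atm) at ωB97M-V/def2-TZVP on geometries from B3LYP-D3(BJ)/def2-SVP in the gas phase, with each barrier counted from the separated molecules, wherever nothing else is named. How high is the climb? The calculation gives a barrier that comes to 28.9 kcal/mol above the separated molecules, in free energy (harmonic, 1 atm) at ωB97M-V/def2-TZVP//B3LYP-D3(BJ)/def2-SVP in the gas phase.

What does it cost, in electronic energy, to bend each partner into shape? The electronic distortion energy of partner B at B3LYP-D3(BJ)/def2-SVP in the gas phase, 9.6 kcal/mol, is smaller than that of partner A, 23.7 kcal/mol. And what comes back once the two distorted partners interact? The 23.7 kcal/mol of electronic energy to distort partner A, the 9.6 kcal/mol of electronic energy to distort partner B and the electronic interaction energy of -22.9 kcal/mol between them add up to the barrier of 10.4 kcal/mol in electronic energy above the separated molecules at B3LYP-D3(BJ)/def2-SVP in the gas phase.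

Where does the step end, in free energy? The five-membered ring lies at a reaction energy of -13.0 kcal/mol between the separate, relaxed molecules of the two sides, in free energy (harmonic, 1 atm) at ωB97M-V/def2-TZVP//B3LYP-D3(BJ)/def2-SVP in the gas phase.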